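What stands on the atoms that react? The step as drawn is `C[C:1](C)=[S+:2][O-:8].COC(=O)[C:9](SC)=[CH2:7]>>COC(=O)[C@:9]1(SC)[C:1](C)(C)[S:2][O:8][CH2:7]1`. On the one side, C1 carries two methyl groups and is double-bonded to S2, which bears the positive charge and holds O8, the atom with the negative charge. On the other side, C9 carries both the ester group and the methylthio group, and its double bond runs to C7, a methylene end. As drawn, from left to right, this step is a 1,3-dipolar cycloaddition of a sulfine (a thiocarbonyl oxide) to an alkene. Two bonds form, C1-C9 and O8-C7. C1-S2 drops to a single bond, and so does C9-C7. The drawn product has a ring of five atoms: C9, C1, S2, O8 and C7.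

What has to be known before a barrier means anything? Its level. The saddle point and the minima on both sides were optimised at B3LYP-D3(BJ)/def2-SVP, and every other level is a single point on those geometries. At that saddle point the reacting atoms form a ring of five atoms, and its shape is exo, with the ester carbonyl group s-trans to the C9-C7 double bond. How high is the barrier, and how far does the number differ from level to level? Energies are given in electronic energy at B3LYP-D3(BJ)/def2-SVP in the gas phase, unless something else is named, and a barrier is counted from the separated molecules.

Take the shifts before the barriers. What does a change of basis set alone do? In electronic energy in the gas phase, the change from B3LYP-D3(BJ)/def2-SVP to B3LYP-D3(BJ)/def2-TZVP//B3LYP-D3(BJ)/def2-SVP raises the barrier, counted from the separated molecules, by 11.4 kcal/mol. And a second basis set? In electronic energy in the gas phase, the change from B3LYP-D3(BJ)/def2-SVP to B3LYP-D3(BJ)/6-31G(d)//B3LYP-D3(BJ)/def2-SVP raises the barrier, counted from the separated molecules, by 1.9 kcal/mol. The next level also leaves off the dispersion term. In electronic energy in the gas phase, the change from B3LYP-D3(BJ)/def2-SVP to B3LYP/6-31G(d)//B3LYP-D3(BJ)/def2-SVP raises the barrier, counted from the separated molecules, by 14.5 kcal/mol. Two levels remain, both with a different functional. What of the one that keeps the basis set of the geometry's level? In electronic energy in the gas phase, the change from B3LYP-D3(BJ)/def2-SVP to ωB97X-D/def2-SVP//B3LYP-D3(BJ)/def2-SVP raises the barrier, counted from the separated molecules, by 5.7 kcal/mol. And the other? In electronic energy in the gas phase, the change from B3LYP-D3(BJ)/def2-SVP to ωB97X-D/6-311+G(d,p)//B3LYP-D3(BJ)/def2-SVP raises the barrier, counted from the separated molecules, by 10.0 kcal/mol.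

What, then, are the barriers themselves? The starting point is a 5.6 kcal/mol barrier in electronic energy above the separated molecules at B3LYP-D3(BJ)/def2-SVP in the gas phase. Next comes a 17.0 kcal/mol barrier in electronic energy above the separated molecules at B3LYP-D3(BJ)/def2-TZVP//B3LYP-D3(BJ)/def2-SVP in the gas phase, and then a 7.5 kcal/mol barrier in electronic energy above the separated molecules at B3LYP-D3(BJ)/6-31G(d)//B3LYP-D3(BJ)/def2-SVP in the gas phase. Beside these stands a 20.1 kcal/mol barrier in electronic energy above the separated molecules at B3LYP/6-31G(d)//B3LYP-D3(BJ)/def2-SVP in the gas phase. The remaining two are an 11.3 kcal/mol barrier in electronic energy above the separated molecules at ωB97X-D/def2-SVP//B3LYP-D3(BJ)/def2-SVP in the gas phase and a 15.6 kcal/mol barrier in electronic energy above the separated molecules at ωB97X-D/6-311+G(d,p)//B3LYP-D3(BJ)/def2-SVP in the gas phase.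

One question is left: what separates the two sides of the step? In the same order, the calculation starts with a reaction energy of -34.2 kcal/mol in electronic energy between the separate, relaxed molecules of the two sides at B3LYP-D3(BJ)/def2-SVP in the gas phase. Next stand a reaction energy of -15.3 kcal/mol in electronic energy between the separate, relaxed molecules of the two sides at B3LYP-D3(BJ)/def2-TZVP//B3LYP-D3(BJ)/def2-SVP in the gas phase and a reaction energy of -31.9 kcal/mol in electronic energy between the separate, relaxed molecules of the two sides at B3LYP-D3(BJ)/6-31G(d)//B3LYP-D3(BJ)/def2-SVP in the gas phase. Then comes a reaction energy of -19.2 kcal/mol in electronic energy between the separate, relaxed molecules of the two sides at B3LYP/6-31G(d)//B3LYP-D3(BJ)/def2-SVP in the gas phase. The remaining two are a reaction energy of -38.5 kcal/mol in electronic energy between the separate, relaxed molecules of the two sides at ωB97X-D/def2-SVP//B3LYP-D3(BJ)/def2-SVP in the gas phase and a reaction energy of -31.3 kcal/mol in electronic energy between the separate, relaxed molecules of the two sides at ωB97X-D/6-311+G(d,p)//B3LYP-D3(BJ)/def2-SVP in the gas phase. Outside that comparison, ωB97M-V/def2-TZVP, which benchmarks usually find more accurate, gives this step a barrier of 18.2 kcal/mol and a reaction energy of -26.2 kcal/mol on the same geometries.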